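`COC[N:6]=[N+:8]=[N-:9].CCS(=O)(=O)[C:3]#[N:1]`

N6-C3 and N9-N1 are the two bonds that have to be made in `COC[N:6]=[N+:8]=[N-:9].CCS(=O)(=O)[C:3]#[N:1]>>CCS(=O)(=O)[c:3]1[n:6](COC)[n:8][n:9][n:1]1`. The step drawn here, read from left to right, is a 1,3-dipolar cycloaddition of an organic azide to a cyano group. The drawing marks no bond as broken outright. The azide is methoxymethyl azide, a chain of three nitrogen atoms: N6 is bonded to the methylene carbon of the methoxymethyl group, N8 stands in the middle with the formal positive charge, and N9 stands at the open end with the formal negative charge. The other molecule is ethanesulfonyl cyanide, in which the cyano carbon C3 is bonded to the sulfur of the ethylsulfonyl group and joined to N1 by a triple bond. The two ends of the azide chain are the atoms that take up the two atoms of the cyano group: N6 forms its new bond to C3, and N9 forms its new bond to N1. The product has a five-membered ring of one carbon and four nitrogen atoms, with no formal charge on N8 or N9 and no triple bond at C3. C3 now bears the ethylsulfonyl group and a ring nitrogen on each side, and N6 bears the methoxymethyl group. In the steps of this class two molecules meet at the saddle point; either barrier is a height above the separated molecules; energies, harmonic frequencies and geometries are from B3LYP-D3(BJ)/def2-SVP, each gas ideal, 1 atm, 298.15 K. A free energy of activation holds more than the electronic barrier: the changes in zero-point energy and thermal enthalpy, and the entropy change times minus the temperature. This step shows 5.0 kcal/mol as electronic barrier and 18.9 kcal/mol in free energy, hence a correction of +13.9 kcal/mol. +13.3 kcal/mol is the entropy term by itself: where two molecules moved and turned freely, one unit does so at the saddle point, and the rest has become vibration. Four in five corrections among 31 counted steps of this class fall between +12.8 kcal/mol and +14.3 kcal/mol; the median is +13.6 kcal/mol; the step told here lies inside that range. With only the electronic barrier of a further step in hand: add 13.6 kcal/mol, keep 0.8 kcal/mol as margin; at least four of five counted steps lay inside. On this step the rule predicts 18.6 kcal/mol, the calculation finds 18.9 kcal/mol, 0.3 kcal/mol away, inside the margin. This step's electronic barrier is better taken from ωB97M-V/def2-TZVP, which on the same geometries gives 14.1 kcal/mol.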